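Start with what the drawings show. The first partner, `C=CC[N+:2](=[CH2:1])[O-:8]`, has a terminal methylene carbon C1 doubly bonded to a positively charged nitrogen N2, and that nitrogen also carries the negatively charged oxygen O8 and an allyl group. The allyl group has a double bond of its own, but it carries no labels and comes through unchanged. The second partner, `CC(=O)O[CH:6]=[CH2:5]`, is a vinyl ester: C6 is the alkene carbon that bears the acetoxy oxygen, and C5 is the unsubstituted methylene end.

The product is `C=CC[N:2]1[CH2:1][C@@H:6](OC(C)=O)[CH2:5][O:8]1`. Its ring has five members, running N2, C1, C6, C5, O8 and back to N2. Reading the two sides against each other, two bonds form. C1-C6 is a new bond between the methylene carbon of the first partner and the oxygen-bearing carbon of the alkene. O8-C5 is a new bond between the charged oxygen and the free methylene end. C1-N2 drops to a single bond, and C6-C5 drops to a single bond as well. The acetoxy group ends up on the ring carbon next to C1, one atom removed from the ring oxygen, and C6 becomes a stereocentre. At the transition state the reacting atoms form a ring of five atoms, and the arrangement treated here is the exo one.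

That leaves the questions a drawing cannot settle. How long are the two new bonds at the points along the way, and what does each point cost in energy? Where on the path does the transition state lie? How do the two new bonds stand relative to each other there? Does the path run in one go or pause somewhere? And how high is the barrier?

Two conventions are needed for what follows. For the energies, the level is B3LYP-D3(BJ)/def2-SVP in the gas phase and the energies are given in electronic energy, unless something else is named; a barrier is counted from the complex of the two partners. For the bonding, the bond orders are of Wiberg's kind, in the IAO basis.

Now walk the path from the reactant end, watching the two gaps where the ring has to close. Near the start of the stretch, at 4% of the stretch of the path in which the bonds change the electronic energy at B3LYP-D3(BJ)/def2-SVP in the gas phase is 6.3 kcal/mol above the complex of the two partners, with C1-C6 at 2.71 Å (bond order 0.06), O8-C5 at 2.55 Å (0.06).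

The next thing to look at is the top of the profile, again with an eye on those two contacts. According to the calculation, the transition state lies at 51% of the stretch of the path in which the bonds change. There, at 51% of the stretch of the path in which the bonds change the electronic energy at B3LYP-D3(BJ)/def2-SVP in the gas phase is 16.4 kcal/mol above the complex of the two partners, with C1-C6 at 2.15 Å (bond order 0.40), O8-C5 at 2.09 Å (0.38).

How do the two new bonds compare at that geometry? In the optimised saddle point C1-C6 and O8-C5 are about equally far along at the transition state. As for the character of that structure, judged by how far the bond changes have come, the transition state is central.

Is there any resting place between the two partners and the ring? Followed from end to end, the path has a single stage.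

What remains is the height of the climb. The path's own profile yields a barrier of 16.4 kcal/mol in electronic energy above the complex of the two partners at B3LYP-D3(BJ)/def2-SVP in the gas phase. A single-point energy on the same geometries returns a barrier of 18.6 kcal/mol in electronic energy above the complex of the two partners at ωB97M-V/def2-TZVP//B3LYP-D3(BJ)/def2-SVP in the gas phase.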